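`C[C:2]#[N+:8][C-:9](c1ccc(Cl)cc1)[CH:1]=[CH2:7]`

A: Take the groups on the reacting atoms. C2 carries a methyl group and is triply bonded to N8, which bears a formal plus charge. C9 bears a formal minus charge and carries a chlorophenyl ring and the vinyl unit of C1 and C7, with C7 as its methylene end.

B: And the reaction as drawn?

A: It runs `C[C:2]#[N+:8][C-:9](c1ccc(Cl)cc1)[CH:1]=[CH2:7]>>C[C:2]1=[N:8][C:9](c2ccc(Cl)cc2)=[CH:1][CH2:7]1`.

B: What do you call it?

A: The step drawn here, read from left to right, is a 1,5-electrocyclisation of a C-vinyl nitrile ylide.

B: Which bonds have to change?

A: C2-C7 forms. The drawn product holds a five-membered ring. C9-C1 rises to a double bond and C1-C7 drops to a single bond, while C2-N8 is triple on the left and double on the right.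

B: How close are C2 and C7 at the saddle point, and is it a true one?

A: The optimised structure has a single imaginary frequency of 400i cm-1. It shows a C2-C7 distance of 2.42 Å at the transition state, and the path ends with a C2-C7 distance of 1.51 Å at the product end of the path.

B: How far has the new bond come, and what of the others?

A: By bond order is meant the Wiberg bond order in the IAO basis, by charge the IAO charge, at B3LYP-D3(BJ)/def2-SVP. The new bond stands at a C2-C7 bond order of 0.30 at the transition state, and C2-C7 has made 24% of its change in bond order. Along the carbon chain the calculation has a C9-C1 bond order of 1.29 and a C1-C7 bond order of 1.60. Around N8 stand a C2-N8 bond order of 1.94 and a C9-N8 bond order of 1.31.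

B: Does charge shift at the two ends of the new bond?

A: The calculation places 0.00 e on C2 at the reactant end of the path and 0.07 e on C2 at the transition state. At the methylene end it has -0.31 e on C7 at the reactant end of the path and -0.32 e on C7 at the transition state.

B: Where does that put the transition state along the path?

A: The saddle point is early, and the path has a single stage.

B: How high is it, and where does the step end?

A: Unless something else is named, an energy here is an enthalpy at ωB97M-V/def2-TZVP on geometries from B3LYP-D3(BJ)/def2-SVP in the gas phase, and a barrier is counted from the reactant at its lowest located minimum. The climb comes out as a barrier of 7.6 kcal/mol in enthalpy above the reactant at its lowest located minimum at ωB97M-V/def2-TZVP//B3LYP-D3(BJ)/def2-SVP in the gas phase. The step closes with a reaction energy in enthalpy between the separate, relaxed molecules of the two sides at ωB97M-V/def2-TZVP//B3LYP-D3(BJ)/def2-SVP in the gas phase that comes to -51.5 kcal/mol.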